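The question is how high the barrier of the step below stands at each of three levels of theory, on geometries optimised at just one of them.

The step as drawn is `C/[N:7]=[C:4](C#N)/[CH:2]=[C:8](/C)[CH3:1]>>C[NH:7]/[C:4](C#N)=[CH:2]\[C:8](C)=[CH2:1]`. On the left, C1 is a methyl carbon carrying H1. It sits on C8, which bears another methyl group and is double-bonded to C2. C2 carries one hydrogen and links C8 to C4. C4 bears the cyano group and is double-bonded to N7, and N7 carries a methyl group. On the right, the former H1 stands on N7 and C1 is a methylene end. So H1-N7 forms and H1-C1 breaks. C1-C8 rises to a double bond, and C2-C4 rises to a double bond. C8-C2 drops to a single bond, and C4-N7 drops to a single bond. As drawn, from left to right, this step is a [1,5] sigmatropic shift of hydrogen from a methyl group, cis to the imine carbon and facing the lone pair of nitrogen, to the nitrogen of a 1-azadiene, giving a dienamine.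

The saddle point and the minima on both sides were optimised at B3LYP-D3(BJ)/def2-SVP. The levels M06-2X/6-31G(d) and ωB97X-D/def2-TZVP are single points on those structures. How high is the saddle point at each level, and what energy separates the two ends of the step? For the numbers, unless something else is named, an energy here is an electronic energy at B3LYP-D3(BJ)/def2-SVP in the gas phase and a barrier is counted from the reactant at its lowest located minimum.

At the level of the optimisation, the step carries a 25.0 kcal/mol barrier above the reactant at its lowest located minimum, in electronic energy at B3LYP-D3(BJ)/def2-SVP in the gas phase. The first single point returns a 30.7 kcal/mol barrier above the reactant at its lowest located minimum, in electronic energy at M06-2X/6-31G(d)//B3LYP-D3(BJ)/def2-SVP in the gas phase. The second single point returns a 28.5 kcal/mol barrier above the reactant at its lowest located minimum, in electronic energy at ωB97X-D/def2-TZVP//B3LYP-D3(BJ)/def2-SVP in the gas phase.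

Now the two ends of the step. The optimised structures carry a 1.8 kcal/mol reaction energy between the reactant and the product, each at its lowest located minimum, in electronic energy at B3LYP-D3(BJ)/def2-SVP in the gas phase. The first single point has a 5.3 kcal/mol reaction energy between the reactant and the product, each at its lowest located minimum, in electronic energy at M06-2X/6-31G(d)//B3LYP-D3(BJ)/def2-SVP in the gas phase. The second single point has a 2.2 kcal/mol reaction energy between the reactant and the product, each at its lowest located minimum, in electronic energy at ωB97X-D/def2-TZVP//B3LYP-D3(BJ)/def2-SVP in the gas phase.

How far does each single-point barrier lie from the barrier at the level of the optimisation? Set against B3LYP-D3(BJ)/def2-SVP, M06-2X/6-31G(d)//B3LYP-D3(BJ)/def2-SVP raises the barrier, counted from the reactant at its lowest located minimum, by 5.7 kcal/mol; both barriers are in electronic energy in the gas phase. For the second single point, set against B3LYP-D3(BJ)/def2-SVP, ωB97X-D/def2-TZVP//B3LYP-D3(BJ)/def2-SVP raises the barrier, counted from the reactant at its lowest located minimum, by 3.5 kcal/mol; both barriers are in electronic energy in the gas phase.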